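`C[S@:3](=[O:5])[C@:6](C)(c1ccc(C(F)(F)F)cc1)[CH3:9]`

Study notes: one saddle point, several honest numbers for its barrier.

Start with the drawing. Sulfur S3 carries a methyl group, has a double bond to oxygen O5, and is joined to C6. C6 is a fully substituted carbon with four neighbours: S3, a methyl group, C9, and a benzene ring that has a trifluoromethyl group para to C6. C9 is itself a methyl carbon, and H9 is one of its three hydrogens. So the oxygen on S3 and a hydrogen on C9 are both attached to the same central carbon, one atom removed on either side.

The step as drawn: `C[S@:3](=[O:5])[C@:6](C)(c1ccc(C(F)(F)F)cc1)[CH3:9]>>C[S:3][OH:5].C[C:6](c1ccc(C(F)(F)F)cc1)=[CH2:9]`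

As drawn, from left to right, this step is a sulfoxide syn elimination.

Reading the two sides against each other: H9-O5 forms, H9-C9 breaks and C6-S3 breaks. C9-C6 rises to a double bond, and S3-O5 drops to a single bond. One product holds S3, O5 and H9, and the other holds C6 and C9 with the aryl ring.

Questions to keep in view. How high is the barrier of this step? Which kind of energy, which zero, which level and which medium belong to that figure? How far does the figure move when the geometries stay put and the level is swapped? What happens to it in a continuum solvent? And where does the path end?

One convention before any figure: read every energy as electronic energy at ωB97M-V/def2-TZVP on geometries from B3LYP-D3(BJ)/def2-SVP in the gas phase unless the sentence names something else, and every barrier as measured from the reactant at its lowest located minimum.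

On that footing, the step has a barrier of 34.4 kcal/mol at ωB97M-V/def2-TZVP//B3LYP-D3(BJ)/def2-SVP in the gas phase, in electronic energy, above the reactant at its lowest located minimum.

Now the level. With the geometries kept and the level swapped, the barrier in electronic energy above the reactant at its lowest located minimum in the gas phase, always with the saddle point and the minima on both sides as optimised at B3LYP-D3(BJ)/def2-SVP, comes to 19.8 kcal/mol at B3LYP-D3(BJ)/def2-SVP, 22.6 kcal/mol at B3LYP/6-31G(d), 26.8 kcal/mol at B3LYP-D3(BJ)/def2-TZVP, 29.2 kcal/mol at ωB97X-D/6-311+G(d,p) and 34.4 kcal/mol at ωB97M-V/def2-TZVP.

Next come the offsets from the level that made the geometries. Set against B3LYP-D3(BJ)/def2-SVP, B3LYP/6-31G(d)//B3LYP-D3(BJ)/def2-SVP raises the barrier, counted from the reactant at its lowest located minimum, by 2.8 kcal/mol, both in electronic energy in the gas phase. Keeping the functional and changing the basis set, set against B3LYP-D3(BJ)/def2-SVP, B3LYP-D3(BJ)/def2-TZVP//B3LYP-D3(BJ)/def2-SVP raises the barrier, counted from the reactant at its lowest located minimum, by 7.0 kcal/mol, both in electronic energy in the gas phase. With a different functional and a different basis set, set against B3LYP-D3(BJ)/def2-SVP, ωB97X-D/6-311+G(d,p)//B3LYP-D3(BJ)/def2-SVP raises the barrier, counted from the reactant at its lowest located minimum, by 9.4 kcal/mol, both in electronic energy in the gas phase.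

The medium comes last, with two solvents and two continuum models for each. For the first solvent, the barrier, counted from the reactant at its lowest located minimum, rises by 1.7 kcal/mol on the way from the gas phase into a conductor-like polarizable continuum model of acetonitrile, at B3LYP-D3(BJ)/def2-SVP, in electronic energy, and the barrier, counted from the reactant at its lowest located minimum, moves by 0.7 kcal/mol, which counts as about the same, on the way from the gas phase into the SMD (solvation model based on density) continuum model of acetonitrile, at B3LYP-D3(BJ)/def2-SVP, in electronic energy. For the second solvent, the barrier, counted from the reactant at its lowest located minimum, moves by 0.9 kcal/mol, which counts as about the same, on the way from the gas phase into a conductor-like polarizable continuum model of toluene, at B3LYP-D3(BJ)/def2-SVP, in electronic energy, and the barrier, counted from the reactant at its lowest located minimum, moves by 0.1 kcal/mol, which counts as about the same, on the way from the gas phase into the SMD (solvation model based on density) continuum model of toluene, at B3LYP-D3(BJ)/def2-SVP, in electronic energy.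

That leaves the end of the path.

The step has a reaction energy of 0.3 kcal/mol at B3LYP-D3(BJ)/def2-SVP in the gas phase, in electronic energy, between the minima at the two ends of the path.

It has a reaction energy of 9.6 kcal/mol at ωB97M-V/def2-TZVP//B3LYP-D3(BJ)/def2-SVP in the gas phase, in electronic energy, between the minima at the two ends of the path.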